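`C[C:3](C)=[CH2:2].C#C[CH:5](C)[CH3:7]`

Two methyl groups sit on C3 of one reactant, and an ethynyl group and a methyl group sit on C5 of the other: `C[C:3](C)=[CH2:2].C#C[CH:5](C)[CH3:7]>>C#C[C:5](C)=[CH2:7].C[CH:3](C)[CH3:2]`.

This step is classed by the bonds that change in it: two carbon-hydrogen bonds form, two carbon-hydrogen bonds break, a carbon-carbon single bond becomes a double bond and a carbon-carbon double bond becomes a single bond; the other members are steps that start from two molecules, taken from a public data set and computed anew, that share this pattern. For the class it counts which bonds change and which of them share an atom, nothing else in the molecules; no member has more than 10 non-hydrogen atoms.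

What are the two reactants? The alkene `C[C:3](C)=[CH2:2]` is isobutene: C3 is double-bonded to the methylene carbon C2. The alkyne `C#C[CH:5](C)[CH3:7]` carries the hydrogen H5 on C5, and C5 is also bonded to a methyl carbon, C7, which bears H7 among its three hydrogens.

Which bonds to hydrogen change? H5-C5 breaks and C3-H5 forms. H7-C7 breaks and C2-H7 forms.

Which ring do the reacting atoms make? At the saddle point C3, H5, C5, C7, H7 and C2 form a ring of six atoms.

What becomes of the carbon-carbon bonds? C5-C7 rises to a double bond and C3-C2 drops to a single bond.

What is new in the products? In `C#C[C:5](=[CH2:7])C`, C5 bears no hydrogen and C7 is a methylene end with two hydrogens. In isobutane, `C[CH:3](C)[CH3:2]`, C3 bears the former H5 and C2 is a methyl carbon that bears the former H7.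

In this class two molecules meet at the saddle point; level, geometries and harmonic frequencies: B3LYP-D3(BJ)/def2-SVP, gas phase; both barriers count from the separated molecules. The zero-point energy is the vibrational energy left at absolute zero; the saddle point's share less the starting point's is added to the electronic barrier. The electronic barrier of this step, 40.9 kcal/mol, becomes 37.8 kcal/mol with zero-point energy: the correction amounts to -3.1 kcal/mol. In the 74 steps counted for this class the median correction is -3.3 kcal/mol, four in five from -4.0 kcal/mol to -2.7 kcal/mol; this step's correction lies inside that range. On a further step of the class take 3.3 kcal/mol off the electronic barrier and keep a margin of 0.7 kcal/mol: that held in at least four of five counted steps. The rule's answer for this step is 37.6 kcal/mol, the calculated barrier 37.8 kcal/mol; they part by 0.2 kcal/mol: inside the margin. For steps of this kind the more reliable ωB97M-V/def2-TZVP puts the electronic barrier about 10 kcal/mol higher than B3LYP-D3(BJ)/def2-SVP does, which would make it about 51 kcal/mol for this step.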